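The question is which bonds change in the step `FC(F)(F)[C:5]([CH+]/[CH:4]=[CH:6]/C(F)(F)F)=[CH2:8]>>FC(F)(F)[C+:5]1C=[CH:4][C@@H:6](C(F)(F)F)[CH2:8]1`, and what its barrier says for a next step of its class. C8-C6 has to be made, and no bond breaks outright: C8-C5 and C4-C6, both double as drawn, each drop to a single bond. The step drawn here, read from left to right, is a 4 pi electrocyclic ring closure of a pentadienyl cation.

The reactant `[CH2:8]=[C:5]([CH+]/[CH:4]=[CH:6]/C(F)(F)F)C(F)(F)F` is a cation built on an open chain of five carbons, running C8, C5, an unlabelled carbon, C4, C6. C8 is a methylene end, joined to C5 by a double bond. C5 bears a trifluoromethyl group and is joined by a single bond to the unlabelled carbon. That central carbon bears one hydrogen and the formal positive charge, and a single bond links it to C4. C4 bears one hydrogen and is joined to C6 by the second double bond of the chain, which is drawn trans. C6 bears one hydrogen and the second trifluoromethyl group. The two ends of the chain are C8 and C6, so the new bond joins the two termini and a ring closes.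

The product `FC(F)(F)[C+:5]1C=[CH:4][C@@H:6](C(F)(F)F)[CH2:8]1` has a ring of five carbons, closed by the new C8-C6 bond. The formal positive charge now stands on C5, which bears its trifluoromethyl group as before. The one double bond of the ring joins C4 to the unlabelled carbon. C8 is now a ring methylene, and C6, bearing hydrogen and a trifluoromethyl group, is a stereocentre with a defined configuration as drawn.

On geometries from B3LYP-D3(BJ)/def2-SVP throughout: electronic energies in the gas phase, with barriers from the reactant at its lowest located minimum. 13.3 kcal/mol at B3LYP-D3(BJ)/def2-SVP, 13.6 kcal/mol at B3LYP-D3(BJ)/def2-TZVP: this step's barrier moves by +0.3 kcal/mol between the two. For that change the class's median is 0.0 kcal/mol over 188 steps computed alike; eight of ten lie between -0.8 kcal/mol and +0.4 kcal/mol; this step lies inside that span. The class's median move, 0.0 kcal/mol, is small: what counts on a next step of this class computed alike is the allowance: the barrier at B3LYP-D3(BJ)/def2-SVP with the median added came within 0.8 kcal/mol of the barrier at B3LYP-D3(BJ)/def2-TZVP in eight of ten or more of these steps. On this step itself 13.3 kcal/mol with the median added gives 13.3 kcal/mol, 0.3 kcal/mol from the 13.6 kcal/mol at B3LYP-D3(BJ)/def2-TZVP: within that allowance; with nothing added the two barriers lie 0.3 kcal/mol apart; this step is one of the 188 steps counted.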